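Let us start with what sits on the reacting atoms in `FC(F)(F)c1cccc(/[CH:8]=[CH:2]\[O:1][CH2:9][C:4]#[CH:7])c1>>FC(F)(F)c1cccc([C@H:8]([CH:7]=[C:4]=[CH2:9])[CH:2]=[O:1])c1`. C8 carries the aryl ring with its trifluoromethyl group, and C8 is double-bonded to C2. C2 carries O1, O1 is bonded to the methylene carbon C9, C9 is bonded to C4, and C4 is triple-bonded to the terminal carbon C7.

As drawn, from left to right, this step is a propargyl Claisen-type [3,3]-sigmatropic rearrangement to an allene.

On the board, C8-C7 forms and O1-C9 breaks. C2-O1 rises to a double bond, C8-C2 drops to a single bond, C4-C7 drops to a double bond, and C9-C4 rises to a double bond. The reacting atoms form a ring of six atoms at the transition state. In the product, C8 carries the aryl ring, the aldehyde and the allene.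

How high should this climb be? The forecaster reasoned that the aryl ring on C8 would lose its conjugation with the enol ether double bond. It reasoned that the Z geometry would push the aryl group into a pseudoaxial position at a cost. It expected both effects to lift the barrier a bit above that of a parent aliphatic rearrangement.

And where should the step land? The forecaster reasoned that a strong carbonyl double bond would replace a weaker enol ether bond, and that a carbon-carbon sigma bond would replace a carbon-oxygen one. It expected allene formation and the forfeited aryl conjugation to trim the energy released. It concluded that the step should still run clearly downhill.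

Now we need numbers. What follows is electronic energy at ωB97M-V/def2-TZVP on geometries from B3LYP-D3(BJ)/def2-SVP in the gas phase wherever nothing else is named, with each barrier counted from the minimum at the reactant end of the path. For the climb from the propargyl ether, the calculation gives a barrier in electronic energy above the minimum at the reactant end of the path at ωB97M-V/def2-TZVP//B3LYP-D3(BJ)/def2-SVP in the gas phase that comes to 33.4 kcal/mol. The blind forecast of 32.0 kcal/mol for the barrier in electronic energy above the minimum at the reactant end of the path at ωB97M-V/def2-TZVP//B3LYP-D3(BJ)/def2-SVP in the gas phase came out 1.4 kcal/mol too low, which counts as a hit.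

Let us walk through the kinds of energy. With zero-point energy included, we have a barrier in electronic energy with zero-point energy above the minimum at the reactant end of the path at ωB97M-V/def2-TZVP//B3LYP-D3(BJ)/def2-SVP in the gas phase that comes to 31.5 kcal/mol.

The enthalpy of activation is the heat content of the transition state minus that of the reactant, with zero-point and thermal energy included. Here we write down a barrier in enthalpy above the minimum at the reactant end of the path at ωB97M-V/def2-TZVP//B3LYP-D3(BJ)/def2-SVP in the gas phase that comes to 31.1 kcal/mol.

Free energy comes next, and we find a barrier in free energy (harmonic, 1 atm) above the minimum at the reactant end of the path at ωB97M-V/def2-TZVP//B3LYP-D3(BJ)/def2-SVP in the gas phase that comes to 33.8 kcal/mol. Treating the low modes differently, we reach a barrier in free energy (low modes after Grimme, 1 atm) above the minimum at the reactant end of the path at ωB97M-V/def2-TZVP//B3LYP-D3(BJ)/def2-SVP in the gas phase that comes to 32.7 kcal/mol. Changing the standard state, we get a barrier in free energy (harmonic, 1 M) above the minimum at the reactant end of the path at ωB97M-V/def2-TZVP//B3LYP-D3(BJ)/def2-SVP in the gas phase that comes to 33.8 kcal/mol. With both changes in place, we read a barrier in free energy (low modes after Grimme, 1 M) above the minimum at the reactant end of the path at ωB97M-V/def2-TZVP//B3LYP-D3(BJ)/def2-SVP in the gas phase that comes to 32.7 kcal/mol.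

Now we keep the geometries and change the level. The barrier in electronic energy above the minimum at the reactant end of the path in the gas phase, always with the saddle point and the minima on both sides as optimised at B3LYP-D3(BJ)/def2-SVP, comes to 27.8 kcal/mol at B3LYP-D3(BJ)/def2-SVP, 26.7 kcal/mol at B3LYP-D3(BJ)/def2-TZVP, 33.9 kcal/mol at M06-2X/6-311+G(d,p), 33.7 kcal/mol at M06-2X/6-31G(d) and 33.4 kcal/mol at ωB97M-V/def2-TZVP. Let us set each against the geometry's own level. In electronic energy in the gas phase, the change from B3LYP-D3(BJ)/def2-SVP to B3LYP-D3(BJ)/def2-TZVP//B3LYP-D3(BJ)/def2-SVP lowers the barrier, counted from the minimum at the reactant end of the path, by 1.1 kcal/mol. In electronic energy in the gas phase, the change from B3LYP-D3(BJ)/def2-SVP to M06-2X/6-31G(d)//B3LYP-D3(BJ)/def2-SVP raises the barrier, counted from the minimum at the reactant end of the path, by 5.9 kcal/mol. In electronic energy in the gas phase, the change from B3LYP-D3(BJ)/def2-SVP to M06-2X/6-311+G(d,p)//B3LYP-D3(BJ)/def2-SVP raises the barrier, counted from the minimum at the reactant end of the path, by 6.1 kcal/mol.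

Continuum solvent comes last. Going from the gas phase to a conductor-like polarizable continuum model of acetonitrile at B3LYP-D3(BJ)/def2-SVP, in electronic energy, moves the barrier, counted from the minimum at the reactant end of the path, by 0.4 kcal/mol, which counts as about the same. Going from the gas phase to the SMD (solvation model based on density) continuum model of acetonitrile at B3LYP-D3(BJ)/def2-SVP, in electronic energy, moves the barrier, counted from the minimum at the reactant end of the path, by 0.7 kcal/mol, which counts as about the same. Going from the gas phase to a conductor-like polarizable continuum model of toluene at B3LYP-D3(BJ)/def2-SVP, in electronic energy, moves the barrier, counted from the minimum at the reactant end of the path, by 0.2 kcal/mol, which counts as about the same. Going from the gas phase to the SMD (solvation model based on density) continuum model of toluene at B3LYP-D3(BJ)/def2-SVP, in electronic energy, moves the barrier, counted from the minimum at the reactant end of the path, by 0.3 kcal/mol, which counts as about the same.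

That brings us to the allene. The step has a -18.8 kcal/mol reaction energy in electronic energy between the minima at the two ends of the path at ωB97M-V/def2-TZVP//B3LYP-D3(BJ)/def2-SVP in the gas phase. The geometry's own level gives a -18.4 kcal/mol reaction energy in electronic energy between the minima at the two ends of the path at B3LYP-D3(BJ)/def2-SVP in the gas phase. The blind forecast of -12.0 kcal/mol for the reaction energy in electronic energy between the minima at the two ends of the path at ωB97M-V/def2-TZVP//B3LYP-D3(BJ)/def2-SVP in the gas phase came out 6.8 kcal/mol too high.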